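Here is the problem as it is set. We have `[NH:1]=[CH2:4].C=[CH:6][CH:5](NC)[OH:3]>>CN[CH:5]=[O:3].C=[CH:6][CH2:4][NH2:1]`, in which the imine `C=N` meets the amino alcohol `C=CC(O)NC` to give `CNC=O` and `C=CCN`. How high is the barrier, and what is the reaction energy? The energies are electronic energies at B3LYP-D3/TZVP in the gas phase, each side as the set optimised it, each molecule on its own: the energies and the saddle point come from the RGD1 data set, which assigned the saddle point to this reaction with a trained classifier and reports no path followed from it at a DFT level. Ours are the bond orders (Wiberg, IAO basis) and the IAO charges, at B3LYP-D3(BJ)/def2-SVP on the set's geometries.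

We read the structures. C4-C6 and N1-H3 form. C6-C5 and H3-O3 break. In the drawn product, C5-O3 rises to a double bond and C4-N1 drops to a single bond. The reacting atoms N1, C4, C6, C5, O3 and H3 make a ring of six at the transition state.

What would one say from the structures alone? The forecaster reasoned that cleaving a carbon-carbon sigma bond to move a vinyl carbon is costly. It reasoned that the methylamino lone pair on C5 should support the developing carbonyl, and that the basic imine nitrogen should accept the proton readily. Both were expected to bring the barrier below that of related group transfers. The forecaster pictured H3 substantially shifted toward N1 at the saddle point, with H3-O3 stretched. It expected C6-C5 to be markedly but not completely broken there.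

Now we ask how high the climb is. The calculation gives a barrier of 38.5 kcal/mol above the separate reactants. The blind forecast of 33.0 kcal/mol for the barrier was 5.5 kcal/mol too low. For the balance of the two sides we have a reaction energy of -28.2 kcal/mol. The way back shows a reverse barrier above the separate products that comes to 66.7 kcal/mol.

Next, the geometry of the ring. The optimised saddle point has 2.03 Å for C4-C6 and 1.06 Å for N1-H3 and 1.77 Å for C6-C5 and 1.63 Å for H3-O3 at the transition state. On the carbon-carbon bond that breaks: the forecast of 2.00 Å for C6-C5 was 0.23 Å too long. As for the hydroxyl hydrogen, the forecast of 1.45 Å for H3-O3 was 0.18 Å too short.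

How far has each bond come? On the hydrogen's two bonds, H3-O3 has made 82% of its change in bond order, and N1-H3 has made 80% of its change in bond order. For the carbon pair, C6-C5 has made 32% of its change in bond order, and C4-C6 has made 43% of its change in bond order. At the transition state, H3-O3 is further along than C6-C5.

In short: a barrier of 38.5 kcal/mol above the separate reactants at B3LYP-D3/TZVP; a reaction energy of -28.2 kcal/mol at B3LYP-D3/TZVP. A second calculation, at the more reliable ωB97M-V/def2-TZVP//B3LYP-D3(BJ)/def2-SVP and with each molecule at its lowest located minimum, gives this step a forward barrier of 45.7 kcal/mol.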